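`COC(=O)[C:6](/[CH:7]=[N:2]/c1ccccc1F)=[N+:3]=[N-:4]`

At the reactant end of the path stands an open chain of five atoms, N2, C7, C6, N3 and N4, in the reaction drawn as `COC(=O)[C:6](/[CH:7]=[N:2]/c1ccccc1F)=[N+:3]=[N-:4]>>COC(=O)[c:6]1[cH:7][n:2](-c2ccccc2F)[n:4][n:3]1`. N2 carries the fluorinated phenyl ring and is joined to C7 by a double bond. C7 carries one hydrogen and is joined to C6 by a single bond. C6 carries the methyl ester group and is drawn with a double bond to N3, and N3 is drawn with a double bond to N4. N3 bears a formal positive charge and N4 a formal negative one.

The step drawn here, read from left to right, is a ring closure of an alpha-diazoimine to a 1,2,3-triazole.

The product holds a five-membered ring of three nitrogens and two carbons, and it carries no formal charges. In that ring the three nitrogens stand in a row: N3 is bonded to N4, and N4 is bonded to N2. N3 is also bonded to C6, N2 to C7, and C6 to C7. The one bond that forms in the drawing is N2-N4, and it joins the two ends of the chain. No bond breaks as drawn: the five atoms keep their sequence, the fluorinated phenyl ring stays on N2, and the ester group stays on C6.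

Now the calculation. Throughout, unless something else is named, an energy here is an electronic energy at B3LYP-D3(BJ)/def2-SVP in the gas phase, and a barrier is counted from the minimum at the reactant end of the path. Likewise, bond orders are Wiberg bond orders in the IAO basis. The path runs in one stage.

Where does the transition state lie? The transition state comes at 36% of the stretch of the path in which the bonds change, and judged by how far the bond changes have come, the transition state is early.

The bond to look at there is the new one, between the two ends of the chain. For N2-N4, at 36% of the stretch of the path in which the bonds change the electronic energy at B3LYP-D3(BJ)/def2-SVP in the gas phase is 6.3 kcal/mol above the minimum at the reactant end of the path, with N2-N4 at 2.25 Å (bond order 0.31).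

How high is the climb from the reactant end? The climb comes out as a barrier of 6.3 kcal/mol in electronic energy above the minimum at the reactant end of the path at B3LYP-D3(BJ)/def2-SVP in the gas phase, with a barrier of 9.1 kcal/mol in electronic energy above the minimum at the reactant end of the path at ωB97M-V/def2-TZVP//B3LYP-D3(BJ)/def2-SVP in the gas phase beside it.

Where along the stretch does the new bond reach half of its change? N2-N4 reaches half of its change at 65% of the stretch of the path in which the bonds change.

How do N2 and N4 stand at the far side of that stretch? At 99% of the stretch of the path in which the bonds change the electronic energy at B3LYP-D3(BJ)/def2-SVP in the gas phase is 8.1 kcal/mol below the minimum at the reactant end of the path, with N2-N4 at 1.44 Å (bond order 1.11). The point at 99% of that stretch is not the path's end: its energy stands 5.2 kcal/mol above the minimum at the product end of the path. The step has a reaction energy of -13.3 kcal/mol in electronic energy between the minima at the two ends of the path at B3LYP-D3(BJ)/def2-SVP in the gas phase.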